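`COC(=O)[N:3]=[N+:2]=[N-:7].FC(F)(F)OC[C:5]#[CH:1]`

I start with what is drawn. The ester group sits on N3, at one end of the azide. N7, at the other end, carries no group, and N2 stands between them. On the alkyne, C5 bears a methylene with a trifluoromethoxy group, and C1 bears only a hydrogen.

Here is the step: `COC(=O)[N:3]=[N+:2]=[N-:7].FC(F)(F)OC[C:5]#[CH:1]>>COC(=O)[n:3]1[n:2][n:7][c:5](COC(F)(F)F)[cH:1]1`. As drawn, from left to right, this step is a 1,3-dipolar cycloaddition of an azide to an alkyne. Two bonds form, N3-C1 and N7-C5, and they close the ring.

How high is the climb? The forecaster reasoned that the ester group would pull electron density out of the azide. It reasoned that the side chain on C5 should slightly raise the reactivity of the alkyne. The forecaster judged this placement of the groups to be the electronically preferred approach. It expected a barrier somewhat below that of a plain alkyl azide with a plain alkyne. The forecaster reasoned that two weak pi bonds would give way to two strong sigma bonds. It expected a strongly downhill step, with the new ring adding to the gain.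

Time for an energy. The level is ωB97M-V/def2-TZVP//B3LYP-D3(BJ)/def2-SVP in the gas phase, the energies are given in electronic energy and a barrier is counted from the separated molecules, unless something else is named. The climb comes out as a barrier of 19.0 kcal/mol above the separated molecules, in electronic energy at ωB97M-V/def2-TZVP//B3LYP-D3(BJ)/def2-SVP in the gas phase. I take that as my reference. Concerning this climb, the blind forecast of 23.0 kcal/mol for the barrier in electronic energy above the separated molecules at ωB97M-V/def2-TZVP//B3LYP-D3(BJ)/def2-SVP in the gas phase proved 4.0 kcal/mol too high.

Now I walk through the kinds of energy. Next I read a barrier of 19.6 kcal/mol above the separated molecules, in electronic energy with zero-point energy at ωB97M-V/def2-TZVP//B3LYP-D3(BJ)/def2-SVP in the gas phase. Then comes a barrier of 19.4 kcal/mol above the separated molecules, in enthalpy at ωB97M-V/def2-TZVP//B3LYP-D3(BJ)/def2-SVP in the gas phase. I go on to a barrier of 30.8 kcal/mol above the separated molecules, in free energy (harmonic, 1 atm) at ωB97M-V/def2-TZVP//B3LYP-D3(BJ)/def2-SVP in the gas phase.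

The low modes come next. Grimme's treatment places each vibration's entropy between that of a harmonic oscillator and that of a free rotor, the softer the vibration, the closer to the rotor, while zero-point energy and enthalpy stay harmonic. That treatment brings a barrier of 32.6 kcal/mol above the separated molecules, in free energy (low modes after Grimme, 1 atm) at ωB97M-V/def2-TZVP//B3LYP-D3(BJ)/def2-SVP in the gas phase.

I change the standard state now. The harmonic count gives a barrier of 29.0 kcal/mol above the separated molecules, in free energy (harmonic, 1 M) at ωB97M-V/def2-TZVP//B3LYP-D3(BJ)/def2-SVP in the gas phase. The count with Grimme's low modes gives a barrier of 30.7 kcal/mol above the separated molecules, in free energy (low modes after Grimme, 1 M) at ωB97M-V/def2-TZVP//B3LYP-D3(BJ)/def2-SVP in the gas phase.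

So far I have counted from the separated molecules. The other zero is the complex of the two partners. From there I read a barrier of 25.2 kcal/mol above the complex of the two partners, in electronic energy at ωB97M-V/def2-TZVP//B3LYP-D3(BJ)/def2-SVP in the gas phase. The same zero gives a barrier of 25.4 kcal/mol above the complex of the two partners, in free energy (harmonic, 1 atm) at ωB97M-V/def2-TZVP//B3LYP-D3(BJ)/def2-SVP in the gas phase.

How far apart do the two zeros lie? Counted from the complex of the two partners the barrier in electronic energy at B3LYP-D3(BJ)/def2-SVP in the gas phase is 8.7 kcal/mol higher than counted from the separated molecules. One caution: in a basis of this size each partner borrows the other's basis functions once the two are close, which lowers the complex and the transition state by a few kcal/mol against the separated molecules (basis-set superposition).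

Now I turn to where the step leads. The path closes with a -61.8 kcal/mol reaction energy between the minima at the two ends of the path, in electronic energy at ωB97M-V/def2-TZVP//B3LYP-D3(BJ)/def2-SVP in the gas phase. The two sides show a -69.1 kcal/mol reaction energy between the separate, relaxed molecules of the two sides, in electronic energy at ωB97M-V/def2-TZVP//B3LYP-D3(BJ)/def2-SVP in the gas phase. The blind forecast of -61.0 kcal/mol for the reaction energy in electronic energy between the separate, relaxed molecules of the two sides at ωB97M-V/def2-TZVP//B3LYP-D3(BJ)/def2-SVP in the gas phase proved 8.1 kcal/mol too high.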